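In `O=[C:8]1[CH:3]=[CH:4][C@@:2]1(F)c1ccoc1>>O=[C:8]=[CH:3]/[CH:4]=[C:2](/F)c1ccoc1` the bond to be broken is C8-C2, and the bonds that have to gain double-bond character are C8-C3 and C4-C2. The step drawn here, read from left to right, is an electrocyclic ring opening of a cyclobutenone to a vinylketene.

The reactant is a four-membered ring built from C8, C3, C4 and C2. C8 is the carbonyl carbon of that ring: its oxygen is doubly bonded outside the ring, and single bonds join it to C3 and to C2. C3 and C4 are the two alkene carbons, linked by a double bond, and each bears one hydrogen. C2 is the saturated ring carbon. It is bonded to C4 and C8, carries a fluorine atom and a furan ring, and with these four different neighbours is drawn as a stereocentre. The furan is attached through a ring carbon that has one carbon between it and the ring oxygen. Its five ring atoms stand unchanged on both sides of the arrow, as do the fluorine atom and the carbon-oxygen double bond at C8.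

Breaking C8-C2 opens the four-membered ring into a chain running C8, C3, C4, C2. In the product C8-C3 rises to a double bond, C3-C4 drops to a single bond and C4-C2 rises to a double bond. C8 now bears two double bonds, one to oxygen and one to C3, as the ketene end of the chain. C2 is now an alkene carbon bearing fluorine and the furan ring, and the C4-C2 double bond is drawn with fluorine and C3 on opposite sides.

Gas phase, electronic energies, barriers from the minimum at the reactant end of the path; the geometries come from B3LYP-D3(BJ)/def2-SVP. Between B3LYP/def2-SVP and B3LYP-D3(BJ)/def2-SVP this step's barrier moves by -0.7 kcal/mol: from 22.7 kcal/mol to 22.0 kcal/mol. In its class, 95 steps computed alike, the same change comes to -0.6 kcal/mol in the median and to between -1.0 kcal/mol and -0.3 kcal/mol in eight of ten: this step lies inside that span. For a next step of this class computed alike: add the class's median to the barrier at B3LYP/def2-SVP and allow for 0.4 kcal/mol: in eight of ten or more of these steps the sum lay that near the barrier at B3LYP-D3(BJ)/def2-SVP. This step's own sum, 22.1 kcal/mol, misses its barrier at B3LYP-D3(BJ)/def2-SVP by 0.1 kcal/mol: within the allowance; without the median added the miss is 0.7 kcal/mol; this step is one of the 95 steps counted.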